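In `C=[C:8]=[O:3].C[C:1](Cl)=[C:9]=O>>C=[C:8]1[O:3][C:9](=O)[C@:1]1(C)Cl` the bonds to make are C1-C8 and C9-O3, and the bonds to reduce are C1-C9 and C8-O3. The step drawn here, read from left to right, is a [2+2] cycloaddition of two ketenes to a 4-alkylidene beta-lactone (the diketene type).

What are the two molecules? The partner on the left, `C=[C:8]=[O:3]`, is the parent ketene: a methylene end, then C8, then O3, joined by two double bonds in a row. The partner on the right, `C[C:1](Cl)=[C:9]=O`, is a ketene as well. Its C1 is double-bonded to C9, and C9 is double-bonded to an oxygen that carries no label. C1 bears a methyl group and a chlorine.

Which atoms meet? C1 of the substituted ketene joins C8 of the parent ketene, and C1-C8 forms. O3 of the parent ketene joins C9 of the substituted ketene, and C9-O3 forms. Each partner thus offers two neighbouring atoms: C1 and C9 from one, C8 and O3 from the other.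

What becomes of the double bonds at these atoms? C1-C9 drops to a single bond. C8-O3 drops to a single bond. Each of the two remains in the product as a side of the new ring. The double bond from C8 to the methylene carbon stays as drawn, and so does the carbonyl group at C9.

What does the product look like? `C=[C:8]1[O:3][C:9](=O)[C@:1]1(C)Cl` holds a four-membered ring of three carbons and one oxygen. Its ring runs C8, O3, C9, C1 and closes at C1-C8.

What sits on the reacting atoms in the product? C1 carries four different neighbours, namely C8, C9, the methyl group and the chlorine, and it is drawn as a stereocentre of one configuration. C8 bears the exocyclic methylene group, and C9 bears the exocyclic carbonyl oxygen. O3 has only its two ring neighbours, C8 and C9.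

How far have C1-C8 and C9-O3 come at the saddle point between the complex of the two ketenes and `C=C1OC(=O)[C@]1(C)Cl`?

How far a bond has come means the share that it has made of its change in Wiberg bond order between the path's two ends; energies are electronic, at B3LYP-D3(BJ)/def2-SVP, in the gas phase, counted from the complex of the two partners. 22.1 kcal/mol is the barrier, -27.1 kcal/mol the reaction energy. The saddle point in numbers: C1-C8 1.78 Å (bond order 0.56) and C9-O3 2.46 Å (bond order 0.11).

There the two forming bonds have come 34% of their way on the mean; in its class, 251 steps computed alike, the median is 33% and eight of ten lie between 26% and 44%: this step lies inside that span. Halved at the median of their reaction energies, -30.8 kcal/mol, these steps show a median of 28% at the saddle points of the more downhill half and of 39% in the other half: in this class the bonds have come less far at the saddle points of the more downhill steps; this step is of the less downhill half. The 87 classes computed alike, cut in three by their median reaction energies: in the most downhill third (-107.9 kcal/mol to -31.5 kcal/mol) the classes' saddle points lie at a median of 27%, in the middle third at 39%, in the third at the uphill end (-9.5 kcal/mol to +39.7 kcal/mol) at 51%; this step's class, at -30.8 kcal/mol, is of the middle third; for related steps textbooks know this direction, the more downhill the earlier the saddle point, as the Hammond postulate.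

Over the steps of this step's class the bond in C1-C8's place is the further along at the saddle point in 97 of every 100, the one in C9-O3's place in 0; in 3 the two are level or no call can be made; in this step C1-C8 is the further along. A next step of this step's class has 11 points to allow for around the class's median: eight of ten or more of its steps keep within that; less far the more downhill that next step is.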